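Notes to self, groups first: in `COC(=O)[CH:9]=[N+:5]=[N-:6].Fc1ccc(C[C:8]#[CH:1])cc1>>COC(=O)[C@H:9]1[N:5]=[N:6][C:8](Cc2ccc(F)cc2)=[CH:1]1` the ester group and one hydrogen sit on C9, the diazo unit runs on from C9 through N5 to N6, C1 is the terminal alkyne carbon with its hydrogen, and C8 is the internal alkyne carbon carrying the methylene of the fluorobenzyl arm. The fluorine sits on the aryl ring beyond that methylene. Two bonds form: C9-C1 and N6-C8. Drawn that way, a ring of five atoms closes through C9, N5, N6, C8 and C1. C9-N5 drops to a single bond, and C1-C8 ends up as the ring's carbon-carbon double bond.

As drawn, from left to right, this step is a 1,3-dipolar cycloaddition of a diazo compound to an alkyne.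

From the structures alone the forecaster reasoned that the ester group would pull electron density from the dipole and lower its frontier orbitals. It judged the alkyne to be essentially unactivated; it reasoned that the methylene would insulate the triple bond from the aryl ring. It expected a modest orbital match from this pair. The forecaster concluded that the climb would depend on that match. The forecaster reasoned that two sigma bonds would replace a carbon-carbon pi bond and a carbon-nitrogen pi bond, so the step should run downhill. It expected the loss of the dipole's own stabilisation to temper that gain somewhat.

How high is the saddle point? Convention first: the level is ωB97M-V/def2-TZVP//B3LYP-D3(BJ)/def2-SVP in the gas phase, the energies are given in electronic energy and a barrier is counted from the separated molecules, unless something else is named. The calculation gives an 18.9 kcal/mol barrier above the separated molecules, in electronic energy at ωB97M-V/def2-TZVP//B3LYP-D3(BJ)/def2-SVP in the gas phase. The blind forecast of 19.0 kcal/mol for the barrier in electronic energy above the separated molecules at ωB97M-V/def2-TZVP//B3LYP-D3(BJ)/def2-SVP in the gas phase turned out 0.1 kcal/mol too high, which counts as a hit.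

Now the same saddle point, one kind of energy at a time. Next on the ladder comes a 20.0 kcal/mol barrier above the separated molecules, in electronic energy with zero-point energy at ωB97M-V/def2-TZVP//B3LYP-D3(BJ)/def2-SVP in the gas phase. The enthalpy of activation is the heat content of the saddle point minus that of the starting molecules: electronic energy plus zero-point energy, thermal terms and the pressure-volume term. For this step that means a 19.5 kcal/mol barrier above the separated molecules, in enthalpy at ωB97M-V/def2-TZVP//B3LYP-D3(BJ)/def2-SVP in the gas phase. The next rung brings a 33.4 kcal/mol barrier above the separated molecules, in free energy (harmonic, 1 atm) at ωB97M-V/def2-TZVP//B3LYP-D3(BJ)/def2-SVP in the gas phase. Switching how the soft vibrations are handled leads to a 34.4 kcal/mol barrier above the separated molecules, in free energy (low modes after Grimme, 1 atm) at ωB97M-V/def2-TZVP//B3LYP-D3(BJ)/def2-SVP in the gas phase. The standard state is the last switch, and the harmonic route arrives at a 31.5 kcal/mol barrier above the separated molecules, in free energy (harmonic, 1 M) at ωB97M-V/def2-TZVP//B3LYP-D3(BJ)/def2-SVP in the gas phase. The other route arrives at a 32.5 kcal/mol barrier above the separated molecules, in free energy (low modes after Grimme, 1 M) at ωB97M-V/def2-TZVP//B3LYP-D3(BJ)/def2-SVP in the gas phase.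

Now where the step leads. The path has a reaction energy of -42.3 kcal/mol between the minima at the two ends of the path, in electronic energy at ωB97M-V/def2-TZVP//B3LYP-D3(BJ)/def2-SVP in the gas phase. The geometry method has a reaction energy of -37.9 kcal/mol between the minima at the two ends of the path, in electronic energy at B3LYP-D3(BJ)/def2-SVP in the gas phase. The overall step has a reaction energy of -49.5 kcal/mol between the separate, relaxed molecules of the two sides, in electronic energy at ωB97M-V/def2-TZVP//B3LYP-D3(BJ)/def2-SVP in the gas phase. The blind forecast of -46.0 kcal/mol for the reaction energy in electronic energy between the separate, relaxed molecules of the two sides at ωB97M-V/def2-TZVP//B3LYP-D3(BJ)/def2-SVP in the gas phase turned out 3.5 kcal/mol too high.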